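`C1[CH:3]=[CH:1][CH:8]=[CH:9]1.C1CC1[C:4](C1CC1)=[S:2]`

The bonds to make are C3-C4 and C9-S2, in `C1[CH:3]=[CH:1][CH:8]=[CH:9]1.C1CC1[C:4](C1CC1)=[S:2]>>C1CC1[C:4]1(C2CC2)[C@H:3]2C[C@H:9]([CH:8]=[CH:1]2)[S:2]1`. The other changes are these: C4-S2 drops to a single bond, as do C3-C1 and C8-C9, and C1-C8 rises to a double bond. As drawn, from left to right, this step is a hetero-Diels-Alder reaction of a diene with a thiocarbonyl compound. Partner A is `[CH:1]1=[CH:3]C[CH:9]=[CH:8]1`, which bears C1, C3, C8 and C9, and partner B is `[S:2]=[C:4](C1CC1)C1CC1`, which bears S2 and C4.

Look at what sits around the reacting atoms. Partner A is a five-membered ring with one methylene carbon. That methylene carbon links C3 and C9, and it ends up as the bridge of the product. Partner B carries two cyclopropyl groups on C4, and S2 is the only other atom on that carbon.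

Now the questions a chemist puts to this drawing. Do both new bonds come from one passage over one saddle point, or does an intermediate sit on the way? How far has each bond come at the top? Which way do the electrons go? What does it cost to bend each partner into shape? How high is the climb, and where does the step end?

The path runs in one stage. The optimised saddle point has C3-C4 at 2.18 Å and C9-S2 at 2.51 Å at the transition state. The new bonds settle at C3-C4 measuring 1.58 Å at the product end of the path and C9-S2 measuring 1.89 Å. Bond orders are Wiberg bond orders in the IAO basis and charges are IAO charges, at B3LYP-D3(BJ)/def2-SVP. The two new bonds stand at C3-C4 with a bond order of 0.40 at the transition state and C9-S2 with a bond order of 0.35. C3-C4 has made 43% of its change in bond order, and C9-S2 has made 38% of its change in bond order. On average the two forming bonds stand at 40% of their change in bond order, and alongside this the calculation has a synchronicity of 0.94 at the transition state. The saddle point is central.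

The old framework is on the move as well. The sulfur end of partner B shows C4-S2 with a bond order of 1.38 at the transition state. Around the ring of partner A the structure has C3-C1 with a bond order of 1.41, C8-C9 with a bond order of 1.45 and C1-C8 with a bond order of 1.41.

On the electrons, start with the orbitals of the two partners. The gap from the HOMO of partner B to the LUMO of partner A at B3LYP-D3(BJ)/def2-SVP, 5.3 eV, is larger than the gap from the HOMO of partner A to the LUMO of partner B at B3LYP-D3(BJ)/def2-SVP, 4.3 eV. Turning to the atoms, C4 carries a charge of 0.00 e on C4 at the reactant end of the path and a charge of -0.06 e on C4 at the transition state.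

Now the energy. Unless something else is named, an energy here is an electronic energy at ωB97X-D/def2-TZVP on geometries from B3LYP-D3(BJ)/def2-SVP in the gas phase and a barrier is counted from the separated molecules. Bending the two partners into their shapes at the saddle point has its price: the electronic distortion energy of partner B at B3LYP-D3(BJ)/def2-SVP in the gas phase, 12.6 kcal/mol, is smaller than that of partner A, 15.1 kcal/mol. Against that bill stands an electronic interaction energy of -20.0 kcal/mol between the two distorted partners at the transition state at B3LYP-D3(BJ)/def2-SVP in the gas phase.

For the height of the climb itself, the calculation gives a 15.4 kcal/mol barrier at ωB97X-D/def2-TZVP//B3LYP-D3(BJ)/def2-SVP in the gas phase, in electronic energy, above the separated molecules. The step ends with a -18.3 kcal/mol reaction energy at ωB97X-D/def2-TZVP//B3LYP-D3(BJ)/def2-SVP in the gas phase, in electronic energy, between the separate, relaxed molecules of the two sides.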